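`C[C:7]1=[CH:5][CH:2]=[CH:4]C1.N#C[C:3]#[C:8]C#N>>C[C@@:7]12C[C@@H:4]([CH:2]=[CH:5]1)[C:8](C#N)=[C:3]2C#N`

`N#C[C:7]1=[CH:5][CH:2]=[CH:4]C1.N#C[C:3]#[C:8]C#N>>N#C[C@@:7]12C[C@@H:4]([CH:2]=[CH:5]1)[C:8](C#N)=[C:3]2C#N`

Each of the two reactions drawn here, read from left to right, is a Diels-Alder reaction with an alkyne as the dienophile.

Both reactions share the same alkyne, whose C3 and C8 each carry a cyano group, and the same diene ring: five carbons, with C7-C5 and C2-C4 drawn as double bonds and one unlabelled methylene carbon closing the ring between C4 and C7. In the methyl member and the cyano member alike, two bonds form, C7-C3 and C4-C8, and these join the two ends of the diene to the two alkyne carbons. Neither reaction breaks a bond outright. C7-C5 and C2-C4 each drop to a single bond, C5-C2 rises to a double bond, and C3-C8 passes from triple to double. The members differ in the one group on C7: a methyl group in the methyl member, a cyano group in the cyano member. C7 gains a bond, so the changed group sits directly on a reacting atom, at one end of the diene; C4, at the other end, carries a hydrogen. Each product is bicyclic: a six-membered ring of C7, C5, C2, C4, C8 and C3, bridged between C7 and C4 by the methylene carbon. C7 is now a bridgehead, and the product of the cyano member carries three cyano groups, that of the methyl member two.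

Both members' barriers are counted from the separated molecules; both media use one set of geometries, optimised in the gas phase; a gap is called only where it is larger than 1.0 kcal/mol; the kind of energy and the level stay the same throughout: electronic energy, at B3LYP-D3(BJ)/def2-SVP.

The methyl member comes to a barrier of 4.4 kcal/mol in the gas phase, the cyano member to one of 12.3 kcal/mol: the two lie 7.9 kcal/mol apart, and the methyl member has the lower barrier.

The barriers in a conductor-like polarizable continuum model of toluene are 2.8 kcal/mol for the methyl member and 10.7 kcal/mol for the cyano member, a gap of 7.9 kcal/mol with the methyl member as the lower.

The barriers move by -1.6 kcal/mol for the methyl member and by -1.6 kcal/mol for the cyano member between the gas phase and the conductor-like model of toluene: taken as the cyano member's barrier less the methyl member's, the gap is +7.9 kcal/mol before the change and after, the same to the tenth.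

Among 95 counted pairs that 130 reactions of the class form, a single barrier moves by a median of 0.5 kcal/mol, the gap of a pair by a median of 0.2 kcal/mol, signs left aside; eight of ten gaps stay within 0.4 kcal/mol; counted over the 60 pairs whose gap is called in the gas phase: the same order in the conductor-like model of toluene in 58, the other order in none, too close to call in 2; this pair is one of those counted.

Where a further pair of the class comes in, the gap in the gas phase stands for the gap in the conductor-like model of toluene, give or take 0.4 kcal/mol in eight cases of ten; a barrier by itself moves by 0.5 kcal/mol in the median, at least twice as far as a gap (0.2 kcal/mol); the 0.4 kcal/mol comes from the spread of the gaps' moves and says nothing of the error of the continuum model.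

This pair's own move of the gap, 0.0 kcal/mol, lies within the 0.4 kcal/mol that covers eight cases of ten; the pair's order holds: the methyl member has the lower barrier in the gas phase and in the conductor-like model of toluene.

How often such an estimate holds was counted on some computed cases of the class; for further cases it may hold less often.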